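What could the forecaster see, and what could it not? It saw the structures, the bonds that change, the level and the medium, and it saw no number of the calculation. The reaction as drawn is `c1(ccccc1)Cn1c(Cl)nc2c1ncnc2[C:2](=[CH2:4])OCC.C[N:8](C)[CH2:6]>>c1ccc(Cn2c(nc3c2ncnc3[C:2]([CH2:4][CH2:6][N:8](C)C)OCC)Cl)cc1`. The change drawn is an addition of a carbon radical at the methylene carbon of a vinyl arene. C2 carries the ethoxy group and the purine ring, and C4 is the methylene end of its double bond. C6 is the radical carbon, bonded to N8, which bears two methyl groups. C4-C6 forms, and C4-C2 becomes single. Two things have to be known: how high the barrier stands, and how long C4-C6 is at the saddle point.

The forecaster reasoned that the ethoxy oxygen and the purine ring would both stabilise the new radical at C2, so the step should be clearly exothermic. It thought the radical at C6 very nucleophilic because of the nitrogen lone pair beside it. The forecaster judged the purine ring a strong electron acceptor, while the ethoxy group should offset this somewhat. The forecaster expected charge transfer into the ring to stabilise the transition state, and it expected that transition state to be early. These effects should keep the electronic barrier low. The forecaster expected the free energy barrier to be somewhat higher, since soft motions of the loosely bound partners should be partly lost as the new bond tightens. The forecaster inferred a long forming bond from an early transition state. It expected the strong exothermicity and the polar assistance to stretch that bond a little beyond the case of a simple alkyl radical.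

What do the energies say? Counting starts at the complex of the two partners, with gas-phase free energy (low modes treated after Grimme, 298 K, 1 atm). Energies and geometries were produced by the neural network potential OrbMol v2. For this addition the calculation arrives at a 4.9 kcal/mol barrier. The blind guess of 6.0 kcal/mol for the barrier lay 1.1 kcal/mol too high. And the balance of the whole step? The addition as drawn carries a -24.1 kcal/mol reaction energy, from one end of the path to the other. A single arrangement and conformer of the partners was followed, and a lower one may exist.

Which lengths describe the bonds around the new one? Three values belong to the link between the alkene carbons: a C4-C2 distance of 1.33 Å in the path's first minimum, a C4-C2 distance of 1.35 Å in the transition structure and a C4-C2 distance of 1.49 Å at the path's end. The bond to nitrogen has its own three: an N8-C6 distance of 1.38 Å at the reactant end, an N8-C6 distance of 1.35 Å at the saddle and an N8-C6 distance of 1.45 Å at the product end. One question is open: how long is the forming bond at the saddle point? The optimised structures give C4-C6 of length 1.54 Å at the product end of the path and a C4-C6 distance of 2.47 Å in the transition structure. The guess of 2.33 Å for C4-C6 turned out 0.14 Å too short. The potential was fitted to ωB97M-V with def2-TZVPD.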